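`CC[CH:5]=[O:7].C[CH:6]([C:1](N)=O)[CH3:8]`

On the aldehyde side, C5 is the carbonyl carbon of propanal: it carries an ethyl group and a hydrogen, and O7 is double-bonded to it. On the amide side, C6 is the central carbon of isobutyramide: it carries a hydrogen, a methyl group, the methyl carbon C8 and the primary amide carbon C1. H8 is one of the three hydrogens on C8. Written out, the step is `CC[CH:5]=[O:7].C[CH:6]([C:1](N)=O)[CH3:8]>>C[CH:6]=[CH2:8].CC[CH:5]([OH:7])[C:1](N)=O`. Sorted by what happens to the bonds, this step stands with steps that start from two molecules, from a public data set, recomputed alike, in which likewise a carbon-carbon bond forms, a hydrogen-oxygen bond forms, a carbon-carbon bond breaks, a carbon-hydrogen bond breaks, a carbon-carbon single bond becomes a double bond and a carbon-oxygen double bond becomes a single bond. In the steps of one class the same bonds change and the same ones share an atom; the members have at most 10 non-hydrogen atoms. Two molecules go in and two come out. The whole primary amide group moves from one carbon to another: C6-C1 breaks and C1-C5 forms. H8 moves from carbon to oxygen: C8-H8 breaks and H8-O7 forms. C6-C8 rises to a double bond, and C5-O7 drops to a single bond. At the saddle point the reacting atoms C1, C5, O7, H8, C8 and C6 form a ring of six atoms. The isobutyramide side leaves as propene, whose new double bond joins C6 and C8. On the propanal side, C5 now bears the hydroxyl oxygen O7 and the amide carbon C1 next to its ethyl group and hydrogen; it is a stereocentre, with its configuration left open in the drawing. Both barriers are electronic energies in the gas phase, counted from the separated molecules, on geometries from B3LYP-D3(BJ)/def2-SVP. The barrier of this step: 75.8 kcal/mol at B3LYP/def2-SVP; 67.3 kcal/mol at B3LYP-D3(BJ)/def2-SVP; the move, -8.5 kcal/mol. In its class, 48 steps computed alike, the same change comes to -7.3 kcal/mol in the median and to between -8.4 kcal/mol and -6.2 kcal/mol in eight of ten: this step lies under the lower end of that span. The barrier at B3LYP-D3(BJ)/def2-SVP of a next step computed alike is estimated by its barrier at B3LYP/def2-SVP with the class's median added, give or take 1.1 kcal/mol: it held in eight of ten or more of these steps. This step's own barriers, 75.8 kcal/mol at B3LYP/def2-SVP and 67.3 kcal/mol at B3LYP-D3(BJ)/def2-SVP, differ by 8.5 kcal/mol; adding the median gives 68.5 kcal/mol and leaves 1.2 kcal/mol: outside the allowance. This step is one of the 48 steps counted.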